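`CC(C)(C)/[CH:4]=[CH:2]/[CH2:1][SiH:7](C)C>>CC(C)(C)[C@H:4]([SiH:7](C)C)[CH:2]=[CH2:1]`

`C[SiH:7](C)[CH2:1]/[CH:2]=[CH:4]/C(=O)C(F)(F)F>>C[SiH:7](C)[C@H:4](C(=O)C(F)(F)F)[CH:2]=[CH2:1]`

As drawn, from left to right, either reaction is a 1,3-silyl shift of an allylsilane.

The tert-butyl member and the trifluoroacetyl member share one frame. Each reactant is an allylsilane in which the silicon Si7, bearing two methyl groups and one hydrogen, is attached to the methylene carbon C1; C1 is joined by a single bond to C2, and C2 by a double bond to C4. In both reactions the bond Si7-C4 forms and the bond Si7-C1 breaks. C2-C4 drops to a single bond, and C1-C2 rises to a double bond. One group is changed, and it is the group on C4. The tert-butyl member carries there a quaternary carbon with three methyl groups; the trifluoroacetyl member carries a carbonyl carbon joined to its oxygen and to a trifluoromethyl group. In each member the changed group is bonded directly to C4, an atom that gains a bond to Si7. Each product has Si7, the changed group and one hydrogen on C4, a stereocentre as drawn, and C4 is joined to C2, the inner carbon of a vinyl group that ends in the methylene carbon C1.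

Each structure is the one optimised in the gas phase, and the solvent model is laid on it by a single point; for either member a barrier is the height above the reactant at its lowest located minimum; electronic energy and the level B3LYP-D3(BJ)/def2-SVP hold for every barrier here; which barrier is the lower is said only for gaps over 1.0 kcal/mol. The barriers in the gas phase are 52.1 kcal/mol for the tert-butyl member and 39.3 kcal/mol for the trifluoroacetyl member; the gap is 12.8 kcal/mol, and the lower barrier is the trifluoroacetyl member's. In a conductor-like polarizable continuum model of acetonitrile the barrier is 51.6 kcal/mol for the tert-butyl member and 36.3 kcal/mol for the trifluoroacetyl member: the two lie 15.3 kcal/mol apart, and the trifluoroacetyl member has the lower barrier. The tert-butyl member's barrier moves by -0.5 kcal/mol from the gas phase to the conductor-like model of acetonitrile, the trifluoroacetyl member's by -3.0 kcal/mol; taken as the trifluoroacetyl member's barrier less the tert-butyl member's, the gap is -12.8 kcal/mol in the gas phase and -15.3 kcal/mol in the conductor-like model of acetonitrile, a move of 2.5 kcal/mol. For the 245 pairs counted in this class, which 186 reactions make up, the same change of medium moves a barrier by 1.1 kcal/mol in the median and a pair's gap by 0.3 kcal/mol, sizes without sign; eight of ten gaps move by 0.9 kcal/mol or less; among the 158 pairs with a called gap in the gas phase the order is the same in the conductor-like model of acetonitrile for 152, the other way round for none and too close to call for 6; this pair is among those counted. For a further pair of this class, take the gap in the gas phase as the estimate of the gap in the conductor-like model of acetonitrile, usually to within 0.9 kcal/mol; against a gap's 0.3 kcal/mol, a barrier's own median move is 1.1 kcal/mol: twice as much or more; these numbers leave aside how near the continuum model comes to the truth. This pair's gap moves by 2.5 kcal/mol, beyond the 0.9 kcal/mol that eight of ten keep; the order of the two holds, with the trifluoroacetyl member the lower in the gas phase as in the conductor-like model of acetonitrile.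

How often such an estimate holds was counted on some computed cases of the class; for further cases it may hold less often.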